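Question: how high is the barrier for the ring closure between `C=[N+]([O-])CC` and `FC(F)(F)C#CC(F)(F)F`, and what does that phrase mean once the kind of energy and the level are varied?

Read the drawn structures. In `CC[N+:6](=[CH2:7])[O-:5]` the nitrogen N6 bears an ethyl group, a formal positive charge, the oxygen O5 with its formal negative charge, and a double bond to the unsubstituted methylene carbon C7. In `FC(F)(F)[C:9]#[C:4]C(F)(F)F` each carbon of the triple bond, C9 and C4, carries a trifluoromethyl group. The bond C7-C9 forms and the bond O5-C4 forms, giving `CC[N:6]1[CH2:7][C:9](C(F)(F)F)=[C:4](C(F)(F)F)[O:5]1`. C7-N6 drops to a single bond, and C4-C9 drops to a double bond. The reacting atoms form a ring of five atoms at the saddle point.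

The forecaster reasoned that the trifluoromethyl groups would pull electron density out of the triple bond, so that donation from the other partner should keep the electronic cost down. It thought that the size of these groups on the reacting carbons would work against this, and that the linear partner would have to bend. For the reaction energy the forecaster argued that the trade of pi bonds for sigma bonds should release energy, but that a weak nitrogen-oxygen bond in the new ring would take some of it back.

The convention comes first: barriers are counted from the complex of the two partners; unless something else is named they are given in electronic energy, in the gas phase, at ωB97M-V/def2-TZVP//B3LYP-D3(BJ)/def2-SVP. For the climb to the saddle point the calculation finds a barrier in electronic energy above the complex of the two partners at ωB97M-V/def2-TZVP//B3LYP-D3(BJ)/def2-SVP in the gas phase that comes to 8.4 kcal/mol. The blind forecast of 13.0 kcal/mol for the barrier in electronic energy above the complex of the two partners at ωB97M-V/def2-TZVP//B3LYP-D3(BJ)/def2-SVP in the gas phase came out 4.6 kcal/mol too high. The end of the path lies at a -51.6 kcal/mol reaction energy in electronic energy between the minima at the two ends of the path at ωB97M-V/def2-TZVP//B3LYP-D3(BJ)/def2-SVP in the gas phase. On this second quantity, the blind forecast of -31.0 kcal/mol for the reaction energy in electronic energy between the minima at the two ends of the path at ωB97M-V/def2-TZVP//B3LYP-D3(BJ)/def2-SVP in the gas phase came out 20.6 kcal/mol too high.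

Now the kind of energy. With vibrational zero-point terms included one obtains a barrier in electronic energy with zero-point energy above the complex of the two partners at ωB97M-V/def2-TZVP//B3LYP-D3(BJ)/def2-SVP in the gas phase that comes to 8.7 kcal/mol. Next comes a barrier in enthalpy above the complex of the two partners at ωB97M-V/def2-TZVP//B3LYP-D3(BJ)/def2-SVP in the gas phase that comes to 7.9 kcal/mol. The free energy of activation is the difference in free energy between the saddle point and the chosen starting minimum, with thermal and entropic terms included. The harmonic treatment yields a barrier in free energy (harmonic, 1 atm) above the complex of the two partners at ωB97M-V/def2-TZVP//B3LYP-D3(BJ)/def2-SVP in the gas phase that comes to 10.1 kcal/mol. Treating the low modes differently leaves a barrier in free energy (low modes after Grimme, 1 atm) above the complex of the two partners at ωB97M-V/def2-TZVP//B3LYP-D3(BJ)/def2-SVP in the gas phase that comes to 9.8 kcal/mol. At the other standard state the optimised structures have a barrier in free energy (low modes after Grimme, 1 M) above the complex of the two partners at ωB97M-V/def2-TZVP//B3LYP-D3(BJ)/def2-SVP in the gas phase that comes to 9.8 kcal/mol.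

Then the level of theory: with the saddle point and the minima on both sides kept as optimised at B3LYP-D3(BJ)/def2-SVP, the barrier in electronic energy above the complex of the two partners in the gas phase comes to 6.3 kcal/mol at B3LYP-D3(BJ)/def2-SVP, 7.8 kcal/mol at B3LYP/6-31G(d), 6.1 kcal/mol at B3LYP-D3(BJ)/6-31G(d), 9.6 kcal/mol at ωB97X-D/def2-TZVP and 8.4 kcal/mol at ωB97M-V/def2-TZVP. Against the geometry's own level, in electronic energy in the gas phase, the change from B3LYP-D3(BJ)/def2-SVP to ωB97X-D/def2-TZVP//B3LYP-D3(BJ)/def2-SVP raises the barrier, counted from the complex of the two partners, by 3.4 kcal/mol. Likewise, in electronic energy in the gas phase, the change from B3LYP-D3(BJ)/def2-SVP to B3LYP/6-31G(d)//B3LYP-D3(BJ)/def2-SVP raises the barrier, counted from the complex of the two partners, by 1.5 kcal/mol.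

Finally the medium. Going from the gas phase to the SMD (solvation model based on density) continuum model of acetonitrile at B3LYP-D3(BJ)/def2-SVP, in electronic energy, moves the barrier, counted from the complex of the two partners, by 0.6 kcal/mol, which counts as about the same. Going from the gas phase to the SMD (solvation model based on density) continuum model of toluene at B3LYP-D3(BJ)/def2-SVP, in electronic energy, moves the barrier, counted from the complex of the two partners, by 0.2 kcal/mol, which counts as about the same.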